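Question: how high is the barrier for the addition of `CC=O` to `CCC1=CC=CC1`, and what does that number depend on?

Start from the structures as drawn. In `CC[C:1]1=[CH:9][CH:2]=[CH:6]C1` the atoms C1, C9, C2 and C6 lie in a five-membered ring whose fifth member is a methylene group. C1 bears an ethyl group, and C6 bears a hydrogen. In `C[CH:3]=[O:7]` the carbonyl carbon C3 bears a methyl group and is doubly bonded to O7. Two bonds form: C1-C3 forms and C6-O7 forms. C9-C2 rises to a double bond, while C1-C9, C2-C6 and C3-O7 each drop to a single bond. The reacting atoms form a ring of six atoms at the transition state, which is endo, and the result is the bridged ether `CC[C@]12C=C[C@H](C1)O[C@H]2C`.

The forecaster reasoned that the aldehyde lacks any withdrawing group, so that its barrier should lie above that of an activated partner. It thought that giving up a carbon-oxygen double bond and building a quaternary bridgehead should leave only a moderate release of energy.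

To compare with the calculation a convention is needed: energies are given in electronic energy at ωB97M-V/def2-TZVP//B3LYP-D3(BJ)/def2-SVP in the gas phase, unless something else is named, and a barrier is counted from the separated molecules. The saddle point then stands for a 21.3 kcal/mol barrier in electronic energy above the separated molecules at ωB97M-V/def2-TZVP//B3LYP-D3(BJ)/def2-SVP in the gas phase. On the climb: the blind forecast of 27.0 kcal/mol for the barrier in electronic energy above the separated molecules at ωB97M-V/def2-TZVP//B3LYP-D3(BJ)/def2-SVP in the gas phase came out 5.7 kcal/mol too high. Across the whole step the calculation finds a -10.9 kcal/mol reaction energy in electronic energy between the separate, relaxed molecules of the two sides at ωB97M-V/def2-TZVP//B3LYP-D3(BJ)/def2-SVP in the gas phase. The blind forecast of -8.0 kcal/mol for the reaction energy in electronic energy between the separate, relaxed molecules of the two sides at ωB97M-V/def2-TZVP//B3LYP-D3(BJ)/def2-SVP in the gas phase came out 2.9 kcal/mol too high.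

Now the kind of energy. Zero-point energy is the vibrational energy that a molecule keeps even in its lowest vibrational state. For this step, going from electronic energy to electronic energy with zero-point energy at B3LYP-D3(BJ)/def2-SVP in the gas phase raises the barrier, counted from the separated molecules, by 2.5 kcal/mol. Next in line, going from electronic energy to enthalpy at B3LYP-D3(BJ)/def2-SVP in the gas phase raises the barrier, counted from the separated molecules, by 1.3 kcal/mol. The step to free energy is another matter: going from electronic energy to free energy (harmonic, 1 atm) at B3LYP-D3(BJ)/def2-SVP in the gas phase raises the barrier, counted from the separated molecules, by 15.7 kcal/mol. With the other treatment of the low modes, going from electronic energy to free energy (low modes after Grimme, 1 atm) at B3LYP-D3(BJ)/def2-SVP in the gas phase raises the barrier, counted from the separated molecules, by 15.8 kcal/mol. Changing the standard state as well leads to a 35.1 kcal/mol barrier in free energy (harmonic, 1 M) above the separated molecules at ωB97M-V/def2-TZVP//B3LYP-D3(BJ)/def2-SVP in the gas phase.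

Last, the starting point of the count. The two partners can form a complex, and the same saddle point then means a 26.2 kcal/mol barrier in electronic energy above the complex of the two partners at ωB97M-V/def2-TZVP//B3LYP-D3(BJ)/def2-SVP in the gas phase. In free energy this second zero yields a 30.9 kcal/mol barrier in free energy (harmonic, 1 M) above the complex of the two partners at ωB97M-V/def2-TZVP//B3LYP-D3(BJ)/def2-SVP in the gas phase. At the level of the geometry, counted from the complex of the two partners the barrier in electronic energy at B3LYP-D3(BJ)/def2-SVP in the gas phase is 7.0 kcal/mol higher than counted from the separated molecules. One caution: in a basis of this size each partner borrows the other's basis functions once the two are close, which lowers the complex and the transition state by a few kcal/mol against the separated molecules (basis-set superposition).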